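`O=c1o[cH:2][cH:3][cH:4][cH:1]1.N#Cc1cccc([CH:9]=[CH2:6])c1>>N#Cc1cccc([C@H:9]2[C@H:2]3OC(=O)[C@H:1]([CH:4]=[CH:3]3)[CH2:6]2)c1`

`O=c1o[cH:2][cH:3][cH:4][cH:1]1.C1CC1[CH:9]=[CH2:6]>>O=C1O[C@H:2]2[CH:3]=[CH:4][C@@H:1]1[CH2:6][C@H:9]2C1CC1`

Each of the two reactions drawn here, read from left to right, is a Diels-Alder reaction of a 2-pyrone with an alkene.

The single change between the two structures is the group on C9: the 3-cyanophenyl member carries a phenyl ring with a cyano group in the meta position, and the cyclopropyl member carries a three-membered carbon ring. All other atoms of the two drawings are common to both members. The partner shared by both is a pyrone, a six-membered ring with a ring oxygen and a carbonyl group next to that oxygen. In this ring C2 is bonded to the ring oxygen, C1 to the carbonyl carbon, and C3 and C4 lie between them, so the diene runs C2, C3, C4, C1. The other partner in each member is an alkene with a methylene end at C6 and the group on C9. In both members two bonds form, C1-C6 and C2-C9, and no bond breaks. C4-C3 rises to a double bond, while C1-C4, C3-C2 and C6-C9 each drop to a single bond. The changed group therefore stands directly on C9, an atom of the new bond C2-C9. Each product is a bridged bicyclic lactone, in which two bridgehead carbons are linked by three two-atom bridges: an alkene, the ester unit and a saturated bridge. The bridgeheads are C1 and C2, the alkene bridge is C3 and C4, and the saturated bridge is C6 and C9, which bears the group.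

Either member's barrier starts from the separated molecules; the geometries come from the gas phase for both media; which barrier is the lower is said only for gaps over 1.0 kcal/mol; the kind of energy and the level stay the same throughout: electronic energy, at B3LYP-D3(BJ)/def2-SVP.

The 3-cyanophenyl member's barrier stands at 14.7 kcal/mol and the cyclopropyl member's at 17.6 kcal/mol in the gas phase: the two lie 2.9 kcal/mol apart, and the 3-cyanophenyl member has the lower barrier.

The 3-cyanophenyl member comes to a barrier of 15.7 kcal/mol in a conductor-like polarizable continuum model of acetonitrile, the cyclopropyl member to one of 18.3 kcal/mol, a gap of 2.6 kcal/mol with the 3-cyanophenyl member as the lower.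

Between the gas phase and the conductor-like model of acetonitrile the two barriers move by +1.0 kcal/mol (the 3-cyanophenyl member) and +0.7 kcal/mol (the cyclopropyl member); the gap between the two, counted as the cyclopropyl member's barrier less the 3-cyanophenyl member's, changes from +2.9 kcal/mol to +2.6 kcal/mol, by 0.3 kcal/mol.

Over 178 counted pairs, made of 125 reactions of this class, 0.6 kcal/mol is the median size of a barrier's move and 0.7 kcal/mol that of a gap's; eight of ten gaps move by 1.2 kcal/mol or less; of the 128 pairs whose gap is called in the gas phase, the order in the conductor-like model of acetonitrile is the same in 111, the reverse in none and too close to call in 17; this pair is one of those counted.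

If a further pair of this class is in question, what the gap is in the gas phase serves as the estimate in the conductor-like model of acetonitrile, and eight of ten stay within 1.2 kcal/mol of that; a single barrier moves no further here than a gap: 0.6 kcal/mol in the median against 0.7 kcal/mol; what is counted is what the change of medium does to a pair's gap, not the error of the continuum model.

This pair's gap moves by 0.3 kcal/mol, within the allowance of 1.2 kcal/mol; the order of the two holds, with the 3-cyanophenyl member the lower in the gas phase as in the conductor-like model of acetonitrile.

How often such an estimate holds was counted on some computed cases of the class; for further cases it may hold less often.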